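`C/[N:9]=[N+:6](\C)[N-:1]C(=O)C(F)(F)F.C[C:5]#[C:4]C(F)F`

How far along its path does the saddle point of this step lie, and where does that stand among steps of its kind?

Let us begin with the ring of atoms in which the bonds change: at the saddle point N9, N6, N1, C5 and C4 form a ring of five, and the reaction as drawn carries the same labels: `C/[N:9]=[N+:6](\C)[N-:1]C(=O)C(F)(F)F.C[C:5]#[C:4]C(F)F>>C[N:9]1[N:6](C)[N:1](C(=O)C(F)(F)F)[C:5](C)=[C:4]1C(F)F`. The step drawn here, read from left to right, is a 1,3-dipolar cycloaddition of an azimine to an alkyne.

Now go through the drawing slowly, one molecule at a time. On the left stands `C/[N:9]=[N+:6](\C)[N-:1]C(=O)C(F)(F)F`, a chain of three nitrogen atoms. N9 carries a methyl group and is drawn with a double bond to N6. N6 carries the formal positive charge and a methyl group of its own. N1, at the other end of the chain, carries the formal negative charge and is bonded to the carbonyl carbon of a trifluoroacetyl group. Its partner, `C[C:5]#[C:4]C(F)F`, is the alkyne: C4 and C5 are joined by the triple bond, C5 bears a methyl group and C4 bears a difluoromethyl group.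

Now read across the arrow. Two bonds form, and each joins an end of the nitrogen chain to an end of the triple bond: N9-C4 is a new bond, and N1-C5 is a new bond. Nothing is drawn as breaking. N9-N6 drops to a single bond. C4-C5 drops from a triple to a double bond. N6-N1 is drawn as a single bond on both sides of the arrow. The formal charges on N6 and N1 are gone in the drawn product, `C[N:9]1[N:6](C)[N:1](C(=O)C(F)(F)F)[C:5](C)=[C:4]1C(F)F`. It has a five-membered ring of three nitrogen atoms and two carbon atoms.

Follow the groups into that ring. The methyl groups stay on N9 and N6, the trifluoroacetyl group stays on N1, the methyl group of the alkyne stays on C5, and the difluoromethyl group stays on C4. Around the ring, the methyl group of N9 sits on the atom adjacent to the one bearing the difluoromethyl group, and the trifluoroacetyl group of N1 sits on the atom adjacent to the one bearing the methyl group of C5, while N6 with its methyl group lies between N9 and N1.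

A bond's progress is the share made of its change in Wiberg bond order from end to end of the path; the energies, electronic, in the gas phase, at B3LYP-D3(BJ)/def2-SVP, count from the complex of the two partners. The barrier comes to 16.0 kcal/mol, the reaction energy to -46.7 kcal/mol. The saddle point has N9-C4 at 2.13 Å (bond order 0.35) and N1-C5 at 2.18 Å (bond order 0.30). The 158 steps of its class, computed alike, have a median of 30% for how far the two forming bonds have come at the saddle point, and eight of ten lie between 28% and 32%; here it is 31% on the mean: this step lies at the upper edge of that span, within a point of its end. Up to a reaction energy of -51.5 kcal/mol, their median, these steps make up the more downhill half, with saddle points at a median of 29%; the other half at 30%: within a point of each other: in this class the two halves do not part; this step is of the less downhill half. Taken class by class, 87 classes computed alike: the classes' saddle points lie at a median of 27% in the third with the most downhill median reaction energies (-107.9 kcal/mol to -31.5 kcal/mol), 39% in the middle third, 51% in the third at the uphill end (-9.5 kcal/mol to +39.7 kcal/mol); this step's class, at -51.5 kcal/mol, belongs to the first third; for related steps textbooks know this direction, the more downhill the earlier the saddle point, as the Hammond postulate. Within 2 points of the median of this step's class: there lie eight of ten or more of its steps, and so much a next step of the class has to allow for.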